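`c1cc(N2CCCCCC2)c2cc[c:2]([I:1])cc2n1.[Cu:3]<-1([N:4]2CCCC2=O)<-[n]2ccccc2-c2cccc[n]21`

The organic partner, an iodoquinoline bearing an azepane ring through that ring's nitrogen, is bound through C2 to I1, and the step reads `c1cc(N2CCCCCC2)c2cc[c:2]([I:1])cc2n1.[Cu:3]<-1([N:4]2CCCC2=O)<-[n]2ccccc2-c2cccc[n]21>>[Cu:3]<-1([c:2]2ccc3c(c2)nccc3N2CCCCCC2)(<-[n]2c(-c3[n]1cccc3)cccc2)([I:1])[N:4]1C(=O)CCC1`. Both geometries and energies were obtained with a neural network potential, OrbMol v2. The azepane sits on the pyridine ring of the quinoline, while C2 belongs to its benzene ring. As drawn, Cu3-C2 and Cu3-I1 form, and C2-I1 breaks. In kind, the step is an oxidative addition of an aryl halide to a neutral copper complex. On the metal side, the ligands on Cu3 at the start include bipyridine and a deprotonated pyrrolidinone, and N4 is the ring nitrogen of that pyrrolidinone. An arrow in the drawing is a bond whose two electrons come from the ligand. In the end drawing, Cu3 holds C2, I1, N4 and both nitrogens of the bipyridine. Only this one step of the cycle was computed. The drawing leaves several matters open. Do the two drawn molecules stand apart at the start? The two drawn molecules lie together as a single complex at the start. Does the aryl iodide already sit on Cu3 there? The aryl halide is not yet bound to Cu3 at the start, and its approach is part of the climb. Which spin state does the complex carry? The complex was taken as a singlet throughout. The geometry comes next. How far has C2-I1 stretched along the path? C2-I1 measures 2.45 Å at the saddle, against 2.09 Å in the first minimum and 3.03 Å in the second minimum. What do the new bonds to Cu3 read? At the saddle point Cu3-C2 is 2.01 Å, in the second minimum 1.90 Å, and Cu3-I1 runs from 2.51 Å at the saddle to 2.48 Å in the second minimum. What do the angles at Cu3 read? At the saddle point the angle C2-Cu3-I1 is 65°, in the second minimum 86°, and the angle N4-Cu3-C2 is 93° in the transition state and 84° in the second minimum. The pyrrolidinone stays on Cu3 in both drawings. At the transition state Cu3-N4 is 1.97 Å, in the second minimum 1.90 Å. What, then, does the climb cost? OrbMol v2 aims to copy ωB97M-V/def2-TZVPD, and a small network trained at this level on similar steps corrected its electronic energies. The electronic energies hold no zero-point energy. Barriers are counted from the first minimum, in gas-phase electronic energy, save where noted. The path crosses a saddle point 17.9 kcal/mol above the start in electronic energy. The barrier starts from a single arrangement and conformer of the partners, and a lower one may exist. The end lies 16.1 kcal/mol above the start in electronic energy, and the step has a return barrier of 1.8 kcal/mol in electronic energy. One barrier of the step, forward or back, is near the error of the method. The step carries 17.7 kcal/mol as the free energy of activation at 298 K and one atmosphere (Grimme's treatment of low modes), and in free energy at 298 K the end lies at 14.5 kcal/mol against the start. The correction enters the electronic energy only, and the thermal terms are the potential's own. At the end of this step one nitrogen of the chelating ligand is held only loosely by copper.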